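`CO[C:6]([O:5][C@@H:3](C(C)C)[CH:7]=[CH2:8])=[CH2:2]`

I start with the bonds. C2-C8 forms. O5-C3 breaks. Those are the two events that change the skeleton, and everything else is bookkeeping around them.

Here is the reactant with its labels: `CO[C:6]([O:5][C@@H:3](C(C)C)[CH:7]=[CH2:8])=[CH2:2]`. C2 is a terminal methylene end, double-bonded to C6. C6 carries a methoxy group and O5. O5 is tied to C3, the stereocentre with the isopropyl group. C3 holds the vinyl group, C7 and C8. I count the chain: C2, C6, O5, C3, C7, C8. Six atoms, a double bond at each end, a single bond to oxygen in the middle.

Now I move the bonds. C2-C6 drops to a single bond. C6-O5 rises to a double bond, so the carbon with the methoxy group becomes an ester carbon. C3-C7 rises to a double bond. C7-C8 drops to a single bond. I write the product: `CO[C:6](=[O:5])[CH2:2][CH2:8]/[CH:7]=[CH:3]\C(C)C`. A methyl ester, two methylene groups, then an alkene that bears the isopropyl group.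

At the saddle point the reacting atoms form a ring of six atoms, and its shape is a boat. The saddle point and the minima on both sides were optimised at B3LYP-D3(BJ)/def2-SVP. Every other level I consider is a single point on those structures.

What do I want to know? How high is the barrier? How far does that number differ when I change the level? What does each level make of the reaction energy?

I need a convention before any energy. I fix it now: what follows is electronic energy at B3LYP-D3(BJ)/def2-SVP in the gas phase wherever nothing else is named, with each barrier counted from the reactant at its lowest located minimum.

Shifts come next, one level at a time. I begin here: going from B3LYP-D3(BJ)/def2-SVP to B3LYP/6-31G(d)//B3LYP-D3(BJ)/def2-SVP, in electronic energy in the gas phase, raises the barrier, counted from the reactant at its lowest located minimum, by 1.1 kcal/mol. For the next level, going from B3LYP-D3(BJ)/def2-SVP to M06-2X/6-31G(d)//B3LYP-D3(BJ)/def2-SVP, in electronic energy in the gas phase, raises the barrier, counted from the reactant at its lowest located minimum, by 6.6 kcal/mol. Then the remaining level: going from B3LYP-D3(BJ)/def2-SVP to PBE0-D3(BJ)/def2-TZVP//B3LYP-D3(BJ)/def2-SVP, in electronic energy in the gas phase, raises the barrier, counted from the reactant at its lowest located minimum, by 2.2 kcal/mol.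

Now the barriers themselves, in the same order. Keeping the structures of the saddle point and of the minima on both sides as B3LYP-D3(BJ)/def2-SVP gave them, the barrier in electronic energy above the reactant at its lowest located minimum in the gas phase is 22.0 kcal/mol at B3LYP-D3(BJ)/def2-SVP, 23.1 kcal/mol at B3LYP/6-31G(d), 28.6 kcal/mol at M06-2X/6-31G(d) and 24.2 kcal/mol at PBE0-D3(BJ)/def2-TZVP.

The reaction energies get their own turn. The geometry's own level yields a reaction energy in electronic energy between the separate, relaxed molecules of the two sides at B3LYP-D3(BJ)/def2-SVP in the gas phase that comes to -34.7 kcal/mol. Next I note a reaction energy in electronic energy between the separate, relaxed molecules of the two sides at B3LYP/6-31G(d)//B3LYP-D3(BJ)/def2-SVP in the gas phase that comes to -34.9 kcal/mol. The third level has a reaction energy in electronic energy between the separate, relaxed molecules of the two sides at M06-2X/6-31G(d)//B3LYP-D3(BJ)/def2-SVP in the gas phase that comes to -33.8 kcal/mol. The fourth closes the row with a reaction energy in electronic energy between the separate, relaxed molecules of the two sides at PBE0-D3(BJ)/def2-TZVP//B3LYP-D3(BJ)/def2-SVP in the gas phase that comes to -35.4 kcal/mol.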